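The ring of atoms in which the bonds change can be read from the labelled reaction `CO[c:7]1o[cH:2][cH:8][cH:9]1.C[N:6]=[O:5]>>CO[C@:7]12O[C@H:2]([CH:8]=[CH:9]1)[N:6](C)[O:5]2`. As drawn, from left to right, this step is a hetero-Diels-Alder reaction of a diene with a heterodienophile. Six atoms make up that ring: C2, C8, C9 and C7 from the five-membered ring of one reactant, N6 and O5 from the other. The molecule on the left, `CO[c:7]1[cH:9][cH:8][cH:2]o1`, is a furan with a methoxy group on C7 and a hydrogen on each of C2, C8 and C9. Its partner, `C[N:6]=[O:5]`, is nitrosomethane, with a methyl group on N6 and a double bond between N6 and O5; O5 carries no further group. The product, `CO[C@@:7]12[CH:9]=[CH:8][C@@H:2](O1)[N:6](C)[O:5]2`, is one bridged bicyclic molecule with C2 and C7 as its bridgeheads. Two bonds are new on the product side: C2-N6 forms at the ring carbon bearing hydrogen, and C7-O5 forms at the ring carbon bearing the methoxy group. No bond is gone outright as drawn; the changes elsewhere are changes of bond type. C2-C8 drops to a single bond, and C9-C7 drops to a single bond. C8-C9, drawn single in the furan, rises to a double bond. N6-O5 drops to a single bond. C7 ends with three oxygen atoms attached, O5 among them, and C2 with one oxygen and N6.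

Throughout this class two molecules become one; a single level serves throughout, B3LYP-D3(BJ)/def2-SVP in the gas phase, for geometries and harmonic frequencies too; the two reaction energies told here are taken between the separate, relaxed molecules of the two sides, as the product side's energy less the reactant side's. The electronic reaction energy of this step, -10.2 kcal/mol, becomes -6.5 kcal/mol with zero-point energy: the correction amounts to +3.7 kcal/mol. Every vibration keeps some energy even at absolute zero, its zero-point energy; two molecules end as one, so free motion has turned into further vibrations, and the product side holds more zero-point energy. Over 22,029 computed steps of every class in which two molecules become one (up to 28 non-hydrogen atoms), the corrections centre on a median of +4.5 kcal/mol, with four in five between +3.4 kcal/mol and +5.6 kcal/mol; so a step of no known class is estimated by its electronic reaction energy plus 4.5 kcal/mol, with 1.1 kcal/mol as the margin. That margin comes from the classes counted, most of them cycloadditions, and holds less often outside them. Counting this class alone, 648 steps give a median correction of +5.0 kcal/mol, four in five between +3.4 kcal/mol and +5.7 kcal/mol; this step's own correction lies inside that range. For a further step of the class: add 5.0 kcal/mol to its electronic reaction energy to obtain the one with zero-point energy; margin 1.6 kcal/mol, that range's farthest reach from its median; it is the correction's spread that the margin measures: how accurate the reaction energy is at this level is another matter. Worked on this step, the rule by the count of molecules gives -5.7 kcal/mol; computed: -6.5 kcal/mol; 0.8 kcal/mol apart, inside the count's margin of 1.1 kcal/mol. The class's rule on this step: -10.2 kcal/mol plus 5.0 kcal/mol gives -5.2 kcal/mol, 1.3 kcal/mol from the computed -6.5 kcal/mol, inside the class's margin of 1.6 kcal/mol; of the two the rule by the count of molecules lands nearer.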